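The forecaster saw the structures, the bonds that change, the level, the medium and what was asked; it saw no number of the calculation. A synthetic chemist starts from the same place, with the drawing: `O=c1o[cH:2][cH:6][cH:3][cH:8]1.c1ccc(C[CH:4]=[CH2:5])cc1>>O=C1O[C@H:2]2[CH:6]=[CH:3][C@@H:8]1[C@H:4](Cc1ccccc1)[CH2:5]2`. The step drawn here, read from left to right, is a Diels-Alder reaction of a 2-pyrone with an alkene. Partner A is `O=c1[cH:8][cH:3][cH:6][cH:2]o1`, which bears C2, C3, C6 and C8, and partner B is `[CH2:5]=[CH:4]Cc1ccccc1`, which bears C4 and C5.

Reading the drawing atom by atom, C2 carries the ring oxygen and C8 sits next to the lactone carbonyl. On the alkene, C5 is the terminal methylene end and C4 carries the benzyl group. The new bonds are C8-C4 and C2-C5. In the product C3-C6 is the double bond left in the ring, and C4-C5 is a single bond. C2 and C8 end up as the bridgeheads, joined through the lactone unit, through C6 and C3, and through C5 and C4.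

The forecaster reasoned that partner A would be a reluctant reactant, since it would have to give up the stabilization of its lactone conjugation. The alkene should behave as unactivated, since its benzyl group should neither withdraw nor strongly donate electrons. The forecaster judged the barrier from these two points, and it reasoned that counting from the complex of the two partners would add further to the figure.

The forecaster expected the two new bonds to differ in length. C5 should be the more nucleophilic end of the alkene, since C4 could better carry developing positive character, and C2 should be the more electrophilic end of partner A. The forecaster reasoned that C2-C5 would be the shorter contact and that C8-C4 would be the longer one, where the substituted alkene carbon would meet the carbon next to the carbonyl. It expected a central transition state lying roughly midway along the path, since the step should be neither strongly exothermic nor strongly charge-separated.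

The practical questions now are how long the two contacts are, how far the old bonds have shifted, and how high the climb is. The path has a single stage. For the contact at the oxygen end of the ring, the optimised structures have C2-C5 at 1.54 Å at the product end of the path and C2-C5 at 2.11 Å at the transition state. The forecast of 2.15 Å for C2-C5 came out 0.04 Å too long, which counts as a hit. At the carbonyl end, the calculation has C8-C4 at 1.57 Å at the product end of the path and C8-C4 at 2.33 Å at the transition state. The forecast of 2.35 Å for C8-C4 came out 0.02 Å too long, which counts as a hit.

Lengths alone leave open how much bonding has shifted, and that needs a measure of its own. Bond orders are Wiberg bond orders in the IAO basis and charges are IAO charges, at B3LYP-D3(BJ)/def2-SVP. The new bonds stand at a bond order of 0.43 for C2-C5 at the transition state and a bond order of 0.32 for C8-C4. Inside the ring of partner A, the computed values are a bond order of 1.48 for C3-C6, a bond order of 1.38 for C8-C3 and a bond order of 1.33 for C6-C2. The alkene bond of partner B sits at a bond order of 1.48 for C4-C5. C2-C5 stands at 43% of its change in bond order, and C8-C4 stands at 34% of its change in bond order. The calculation puts a synchronicity of 0.87 at the transition state. The two forming bonds have made 39% of their change in bond order on average at the transition state. The blind forecast that the transition state would be central does not hold: the saddle point is early.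

Two further readings describe the meeting of the partners. On the frontier orbitals, the gap from the HOMO of partner A to the LUMO of partner B at B3LYP-D3(BJ)/def2-SVP, 6.4 eV, is larger than the gap from the HOMO of partner B to the LUMO of partner A at B3LYP-D3(BJ)/def2-SVP, 4.8 eV. On charge, partner A has taken up 0.07 e of charge at the transition state, and partner B has given up 0.07 e of charge at the transition state.

That leaves the energy. The level is ωB97M-V/def2-TZVP//B3LYP-D3(BJ)/def2-SVP in the gas phase, the energies are given in electronic energy and a barrier is counted from the complex of the two partners, unless something else is named. Bending the two molecules into shape has its price, and the electronic distortion energy of partner B at B3LYP-D3(BJ)/def2-SVP in the gas phase, 12.1 kcal/mol, is smaller than that of partner A, 21.7 kcal/mol. Against that price stands an electronic interaction energy of -17.3 kcal/mol between the two distorted partners at the transition state at B3LYP-D3(BJ)/def2-SVP in the gas phase. Over the whole step comes a reaction energy of -28.0 kcal/mol at ωB97M-V/def2-TZVP//B3LYP-D3(BJ)/def2-SVP in the gas phase, in electronic energy, between the minima at the two ends of the path. At this level, the step is more exothermic than the forecaster expected. A rough figure for the climb is a barrier of 16.4 kcal/mol at B3LYP-D3(BJ)/def2-SVP in the gas phase, in electronic energy, above the separated molecules. The figure to judge by is a barrier of 24.2 kcal/mol at ωB97M-V/def2-TZVP//B3LYP-D3(BJ)/def2-SVP in the gas phase, in electronic energy, above the complex of the two partners. The blind forecast of 27.0 kcal/mol for the barrier in electronic energy above the complex of the two partners at ωB97M-V/def2-TZVP//B3LYP-D3(BJ)/def2-SVP in the gas phase came out 2.8 kcal/mol too high.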